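`CC(=O)N(C)[C:9]1=[C:4](C)[CH2:7][S@@:6](=O)[O:2][CH2:8]1>>CC(=O)N(C)[C:9]([C:4](C)=[CH2:7])=[CH2:8].O=[S:6]=[O:2]`

`COC(=O)[C:9]1=[C:4](C)[CH2:7][S@:6](=O)[O:2][CH2:8]1>>COC(=O)[C:9]([C:4](C)=[CH2:7])=[CH2:8].O=[S:6]=[O:2]`

Each of the two reactions drawn here, read from left to right, is a retro-hetero-Diels-Alder loss of sulfur dioxide from a sultine to a diene.

Single change between the two structures: the group on C9. The acetyl(methyl)amino member has a nitrogen there, bonded to C9 and carrying a methyl and an acetyl. The methoxycarbonyl member has the ester group there, bonded to C9 through its carbonyl carbon. Everything else is common to both. Each reactant is a six-membered ring running C9, C4, C7, S6, O2, C8 and back to C9, with a double bond between C9 and C4, a methyl on C4 and an exocyclic oxygen on S6. Two bonds break in each reaction: C7-S6 and C8-O2. No new bond joins atoms that were apart. C4-C9 drops to a single bond. C7-C4 rises to a double bond, as do C9-C8 and O2-S6. Position of the group: C9 is a ring atom that keeps all its neighbours, with its two ring bonds changing order, and it stands next to C8, whose bond to O2 breaks. Products in each case: sulfur dioxide, holding S6 and O2, and an open-chain diene with methylene ends at C7 and C8, the methyl on C4 and the varied group on C9.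

For either member a barrier is the height above the reactant at its lowest located minimum; every barrier below is an electronic energy in the gas phase; each structure is the one optimised at B3LYP-D3(BJ)/def2-SVP, whatever the level of its energy; at 1.0 kcal/mol or less a gap counts as too close to call. The members are compared by their exo transition states, and the endo ones are left out.

At B3LYP-D3(BJ)/def2-SVP the calculation gives 25.0 kcal/mol for the acetyl(methyl)amino member and 18.9 kcal/mol for the methoxycarbonyl member, a gap of 6.1 kcal/mol with the methoxycarbonyl member as the lower.

At B3LYP-D3(BJ)/def2-TZVP one finds a barrier of 20.3 kcal/mol for the acetyl(methyl)amino member and of 15.3 kcal/mol for the methoxycarbonyl member; the methoxycarbonyl member's is the lower by 5.0 kcal/mol.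

Between B3LYP-D3(BJ)/def2-SVP and B3LYP-D3(BJ)/def2-TZVP the two barriers move by -4.7 kcal/mol (the acetyl(methyl)amino member) and -3.6 kcal/mol (the methoxycarbonyl member); taken as the methoxycarbonyl member's barrier less the acetyl(methyl)amino member's, the gap is -6.1 kcal/mol at B3LYP-D3(BJ)/def2-SVP and -5.0 kcal/mol at B3LYP-D3(BJ)/def2-TZVP, a move of 1.1 kcal/mol.

With 289 pairs of 249 reactions of this class counted, the sizes of the moves have these medians: 4.3 kcal/mol for a barrier, 0.4 kcal/mol for a gap; for eight of ten gaps the move is 0.9 kcal/mol or less; counted over the 148 pairs whose gap is called at B3LYP-D3(BJ)/def2-SVP: the same order at B3LYP-D3(BJ)/def2-TZVP in 131, the other order in none, too close to call in 17; the count takes in this pair too.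

For a further pair of this class, what the gap is at B3LYP-D3(BJ)/def2-SVP serves as the estimate at B3LYP-D3(BJ)/def2-TZVP, and eight of ten stay within 0.9 kcal/mol of that; against a gap's 0.4 kcal/mol, a barrier's own median move is 4.3 kcal/mol: twice as much or more; none of these numbers says how accurate either level is.

This pair's gap moves by 1.1 kcal/mol, beyond the allowance of 0.9 kcal/mol; the pair's order holds: the methoxycarbonyl member has the lower barrier at B3LYP-D3(BJ)/def2-SVP and at B3LYP-D3(BJ)/def2-TZVP.

How often such an estimate holds was counted on some computed cases of the class; for further cases it may hold less often.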